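Bonds to make and break in `CC[C:9]1=[CH:3][CH:1]=[CH:5][C@@H:4]1[SiH:8](C)C>>CC[C@@:9]1([SiH:8](C)C)[CH:3]=[CH:1][CH:5]=[CH:4]1`: Si8-C9 has to form and Si8-C4 has to break. The step drawn here, read from left to right, is a [1,5]-sigmatropic shift of a silyl group around a cyclopentadiene ring.

What are you looking at on the left? A five-membered carbon ring. Walk round it and you meet C9, C3, C1, C5 and C4, and then you are back at C9. Two double bonds are drawn in that ring, C9-C3 and C1-C5, and they are joined through C3-C1. C4 is the one saturated ring carbon, and it closes the ring between C5 and C9.

What sits at the reacting atoms? C4 carries a hydrogen and the silyl group. The silicon of that group, Si8, carries one hydrogen and two methyl groups. C9 carries an ethyl group and no hydrogen. C3, C1 and C5 carry one hydrogen each. C4 and C9 are neighbours in the ring, so the silyl group has to pass from one ring carbon to the carbon next to it, the one with the ethyl group.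

What becomes of the double bonds? C9-C3 drops to a single bond, and so does C1-C5. C3-C1 rises to a double bond, and C4-C5 rises to a double bond.

And what is new on the right? The saturated ring carbon is now C9, which bears both the ethyl group and the silyl group, while C4 bears one hydrogen and has its double bond to C5.

Electronic energies in the gas phase, barriers from the reactant at its lowest located minimum; both levels on geometries from B3LYP-D3(BJ)/def2-SVP. This step's barrier is 15.5 kcal/mol at B3LYP-D3(BJ)/def2-SVP and 14.0 kcal/mol at ωB97M-V/def2-TZVP: it moves by -1.5 kcal/mol. The class's own record, 212 steps computed alike: a median move of -1.7 kcal/mol, eight of ten from -2.6 kcal/mol to -1.3 kcal/mol: this step lies inside that span. For a next step of this class computed alike: add the class's median to the barrier at B3LYP-D3(BJ)/def2-SVP and allow for 0.9 kcal/mol: so near the sum came to the barrier at ωB97M-V/def2-TZVP in eight of ten or more of these steps. For this step too the sum came within the allowance: 13.8 kcal/mol, 0.2 kcal/mol from its barrier at ωB97M-V/def2-TZVP.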